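Student: For `[H]/[N:5]=[CH:8]\N.O=[CH:9][NH2:7]>>N[CH:8]([NH:5][CH:9]=O)[NH2:7]`, what would someone have guessed from the structures alone, and what does the calculation say?

The forecaster's first thought was that a four-centre exchange should be at work between the two reactants, `[H]/[N:5]=[CH:8]\N` and `O=[CH:9][NH2:7]`. The forecaster pictured the lone pair of N7 going to the carbon C8. It reasoned that N5 would in turn attack the formyl carbon C9. Read off the drawings, the bookkeeping is this: C8-N7 forms, N5-C9 forms, N7-C9 breaks, and the four reacting atoms make a ring of four at the saddle point. The product is the single molecule `N[CH:8]([NH:5][CH:9]=O)[NH2:7]`, in which C8 carries three nitrogen atoms and one hydrogen.

On the height of the barrier, the forecaster argued that a ring of four atoms would be costly. It reasoned that the amide bond to be broken should be stiffened by donation of the nitrogen lone pair into the carbonyl group. The forecaster thought that the amidine conjugation would be given up as well. It expected some relief from the amino group on C8 and from the carbonyl oxygen on C9. The forecaster concluded that the barrier should nonetheless be high.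

On the look of the transition state, the forecaster judged that the overall change should be close to thermoneutral. From that it inferred that the transition state would be central, with both new bonds expected to be partly made. The forecaster also thought that the carbonyl carbon would be the more willing acceptor, so it expected the forming bond at C9 to be the shorter of the two new ones.

The saddle point and the energies are the RGD1 data set's: electronic energies at B3LYP-D3/TZVP in the gas phase, each side as the set optimised it, each molecule on its own. The set assigned the saddle point to this reaction with a trained classifier and reports no path followed from it at a DFT level. Bond orders (Wiberg, IAO basis) and IAO charges are ours, at B3LYP-D3(BJ)/def2-SVP on the set's geometries.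

Take the geometry of the four-membered ring to begin with. At the amidine carbon, the optimised structure has C8-N7 measuring 1.93 Å at the transition state. The forecast of 1.70 Å for C8-N7 was 0.23 Å too short. At the formyl carbon, the same structure has N5-C9 measuring 1.59 Å. For this second contact, the forecast of 1.60 Å for N5-C9 was 0.01 Å too long, which counts as a hit. The bond that is given up appears with N7-C9 measuring 1.65 Å, and it carries an N7-C9 bond order of 0.70.

Next comes the question of how far each bond has changed in this one picture. In shares of bond order, C8-N7 has made 46% of its change in bond order, and N5-C9 has made 61% of its change in bond order. For the breaking bond, N7-C9 has made 44% of its change in bond order. On average the three forming and breaking bonds stand at 50% of their change in bond order. As to where the saddle point stands between the two sides: the blind forecast that the transition state would be central holds: the transition state is central.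

Now the energies. For the reaction as a whole the data set has a reaction energy that comes to -8.2 kcal/mol. The way back faces a reverse barrier above the product that comes to 52.2 kcal/mol. In the forward direction the calculation gives a barrier above the separate reactants that comes to 44.0 kcal/mol. The blind forecast of 40.0 kcal/mol for the barrier was 4.0 kcal/mol too low.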